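`OC/[C:5](O)=[CH:9]/[NH2:2]`

Question: how does H9 travel from C9 to C5 in `OC/[C:5](O)=[CH:9]/[NH2:2]`, where on the path does the transition state lie, and how high is the barrier?

Start with what the drawn structures show. C5 and C9 are joined by a double bond. C5 bears a hydroxy group and a hydroxymethyl group. C9 bears the amino nitrogen N2 and the hydrogen H9. In the product `OC[CH:5](O)[C-:9]=[NH2+:2]` the hydrogen stands on C5, C9 is drawn with a formal negative charge, and N2 is drawn with a formal positive charge. The bond C5-H9 forms. The bond C9-H9 breaks. C5-C9 drops to a single bond, and N2-C9 rises to a double bond. The reacting atoms H9, C5 and C9 form a ring of three atoms at the transition state.

From the structures alone, a forecaster expected a difficult migration. The forecaster reasoned that the hydrogen would pass through a bridged arrangement, poorly bonded to both carbons while the pi bond is being disrupted. It reasoned that the lone pair of the amino group could help the departure from C9 somewhat, and that the hydroxy group on C5 would offer nothing to the incoming hydrogen. The forecaster thought that the negative charge growing on C9 would find nowhere to spread. The barrier was therefore expected to be very high. The forecaster judged that the charge-separated product would lie well above the neutral reactant, so that the transition state should be late. It reasoned that the hydrogen would need to be released from C9 and swing toward C5, so the breaking bond should change before the forming one. A single continuous stage was expected, with no plateau on the way.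

Now follow the path itself. Two conventions are needed: energies are given in electronic energy at B3LYP-D3(BJ)/def2-SVP in the gas phase, unless something else is named, and a barrier is counted from the minimum at the reactant end of the path, and bond orders are Wiberg bond orders in the IAO basis. The place to look at is the top of the profile, where H9 stands between the two carbons: at 46% of the stretch of the path in which the bonds change the electronic energy at B3LYP-D3(BJ)/def2-SVP in the gas phase is 54.9 kcal/mol above the minimum at the reactant end of the path, with C5-H9 at 1.37 Å (bond order 0.42), C9-H9 at 1.33 Å (0.45). In the calculation the transition state comes at 46% of the stretch of the path in which the bonds change. On its position, the blind forecast that the transition state would be late does not hold: judged by how far the bond changes have come, the transition state is central.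

The climb to that point comes out as a 54.9 kcal/mol barrier in electronic energy above the minimum at the reactant end of the path at B3LYP-D3(BJ)/def2-SVP in the gas phase. A single-point energy on the same geometry yields a 53.7 kcal/mol barrier in electronic energy above the minimum at the reactant end of the path at ωB97M-V/def2-TZVP//B3LYP-D3(BJ)/def2-SVP in the gas phase. The blind forecast of 68.0 kcal/mol for the barrier in electronic energy above the minimum at the reactant end of the path at B3LYP-D3(BJ)/def2-SVP in the gas phase lies 13.1 kcal/mol over the calculated value.

What remains is the sequence of the two bonds to hydrogen. Along the computed path C9-H9 is half changed at 44% of the stretch of the path in which the bonds change, and C5-H9 is half changed at 48% of that stretch. As to which of them moves first, the blind forecast that C9-H9 would change before C5-H9 along the path stays open: the calculation does not settle it. Regarding the shape of the profile, the forecast that the path would run in one stage holds: along the path the bonds change in one stage.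

Finally, look at the product end, where H9 has settled on its new carbon: at 97% of the stretch of the path in which the bonds change the electronic energy at B3LYP-D3(BJ)/def2-SVP in the gas phase is 39.5 kcal/mol above the minimum at the reactant end of the path, with C5-H9 at 1.13 Å (bond order 0.84), C9-H9 at 1.86 Å (0.06).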